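On the left of `CCCc1ccc(-[n:1]2[n:6][n:3][c:7](C)[n:2]2)cc1>>CCCc1ccc([N-:1][N+:2]#[C:7]C)cc1.[N:6]#[N:3]`, a benzene ring with a propyl chain at its para position sits on N1, and a methyl group sits on C7. The step drawn here, read from left to right, is a loss of dinitrogen from a 2,5-disubstituted tetrazole to a nitrile imine. The tetrazole ring of the reactant has five atoms, four nitrogens and one carbon, and those two groups are its only substituents. Going round from the nitrogen that bears the benzene ring, the ring runs N1, N6, N3, C7, N2, and N2 is joined back to N1. So N6 and N3 are neighbours with no group on either of them, and N2 stands between the two substituted ring atoms with no group of its own. Two ring bonds break: C7-N3 and N1-N6. They are the two bonds that tie the N6 and N3 pair to the rest of the ring, so that pair leaves as `[N:6]#[N:3]`, with N6-N3 drawn as a triple bond. The ring is gone from what remains, `C[C:7]#[N+:2][N-:1]c1ccc(CCC)cc1`, an open chain of N1, N2 and C7. New in it is the triple bond C7-N2. C7 keeps its methyl group, N2 carries a formal positive charge, and N1 keeps the benzene ring and carries a formal negative charge. No bond of the benzene ring or the propyl chain changes between the two sides of the reaction.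

Gas phase, electronic energies, barriers from the minimum at the reactant end of the path; the geometries come from B3LYP-D3(BJ)/def2-SVP. Between M06-2X/def2-TZVP and ωB97M-V/def2-TZVP this step's barrier moves by +1.3 kcal/mol: from 46.1 kcal/mol to 47.4 kcal/mol. Among the 40 steps of its class computed alike the median move is +1.3 kcal/mol; between +0.4 kcal/mol and +1.5 kcal/mol lie eight of ten: this step lies inside that span. The barrier at M06-2X/def2-TZVP with the class's median added came within 0.9 kcal/mol of the barrier at ωB97M-V/def2-TZVP in eight of ten or more of these steps: allow for as much on a next step of the class. On this step itself 46.1 kcal/mol with the median added gives 47.4 kcal/mol, 0.0 kcal/mol from the 47.4 kcal/mol at ωB97M-V/def2-TZVP: within that allowance.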